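In `FC(F)(F)C[C@@:6]1([Cl:4])[N:8]=[N:2]1>>FC(F)(F)C[C:6][Cl:4].[N:8]#[N:2]`, the ring carbon C6 bears the chlorine atom Cl4 and a methylene carbon, and that methylene carbon carries a trifluoromethyl group. The step drawn here, read from left to right, is a loss of dinitrogen from a diazirine to a carbene. The reactant `FC(F)(F)C[C:6]1([Cl:4])[N:8]=[N:2]1` contains a three-membered ring of one carbon and two nitrogen atoms. N8 and N2 are each singly bonded to C6 and doubly bonded to one another, and neither nitrogen carries a further substituent; C6 carries no hydrogen. Two molecules stand on the product side. The carbene `FC(F)(F)C[C:6][Cl:4]` has C6 with two bonds, to Cl4 and to the methylene carbon. Dinitrogen, `[N:8]#[N:2]`, consists of N8 and N2 joined by a triple bond. C6-N8 and C6-N2 are both lost, and no two atoms that stand apart in the reactant are bonded on the product side. The geometries come from B3LYP-D3(BJ)/def2-SVP and stay the same at both levels; all energies are electronic energies in the gas phase; reaction energies are differences between the separate, relaxed molecules of the two sides. This step's reaction energy is 12.6 kcal/mol at B3LYP/def2-SVP and 15.6 kcal/mol at B3LYP-D3(BJ)/def2-SVP; the shift is +3.0 kcal/mol. Over 107 counted steps of this class, the shift has a median of +3.3 kcal/mol, eight of ten from +2.5 kcal/mol to +4.5 kcal/mol; this step, one of those counted, lies inside that span. With a further step of this class in hand, the estimate of the reaction energy at B3LYP-D3(BJ)/def2-SVP is the value at B3LYP/def2-SVP plus 3.3 kcal/mol, give or take 1.2 kcal/mol, as far as that span reaches from the median; it is the shift's spread that the margin measures: how near either level comes to the true value is another matter. This step by the rule: 12.6 kcal/mol plus 3.3 kcal/mol comes to 15.9 kcal/mol; the calculation at B3LYP-D3(BJ)/def2-SVP has 15.6 kcal/mol; the difference, 0.3 kcal/mol, is inside the margin. B3LYP-D3(BJ)/def2-SVP puts this step's reaction energy too high: on the same geometries ωB97M-V/def2-TZVP gives +9.2 kcal/mol.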